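Which groups sit on the reacting atoms? In `O=[c:5]1[o:4][c:8](-c2ccccc2)[n:3][n:6]1-c1ccoc1` a phenyl group stands on C8, a furyl ring stands on N6, and C5 carries an exocyclic oxygen as a carbonyl group. The five-membered ring runs C5, O4, C8, N3, N6. The whole step as drawn is `O=[c:5]1[o:4][c:8](-c2ccccc2)[n:3][n:6]1-c1ccoc1>>O=[C:5]=[O:4].c1ccc([C:8]#[N+:3][N-:6]c2ccoc2)cc1`. As drawn, from left to right, this step is a loss of carbon dioxide from a 1,3,4-oxadiazol-2(3H)-one to a nitrile imine.

What has to change? C8-O4 and N6-C5 break. C5 and O4 leave with the carbonyl oxygen as carbon dioxide, and C8, N3 and N6 remain as the chain of the nitrile imine, with the phenyl group and the furyl ring still on its ends.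

What could be said of the cost from these structures alone? The forecaster reasoned that both breaking bonds are strong single bonds in a delocalized ring. The forecaster argued that the transition state must build carbon dioxide and the dipole at once. The forecaster judged the nitrile imine an intrinsically high-energy species. The phenyl and furyl groups were expected to lower both the barrier and the product energy. The stability of carbon dioxide should be offset by the lost ring delocalization and the charge-separated dipole. The forecaster expected the products to lie above the reactant.

The terms of the count have to be fixed first: what follows is electronic energy at ωB97M-V/def2-TZVP on geometries from B3LYP-D3(BJ)/def2-SVP in the gas phase wherever nothing else is named, with each barrier counted from the reactant at its lowest located minimum.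

How high is the saddle point, then? The calculation finds a barrier of 60.3 kcal/mol in electronic energy above the reactant at its lowest located minimum at ωB97M-V/def2-TZVP//B3LYP-D3(BJ)/def2-SVP in the gas phase. Concerning that height, the blind forecast of 38.0 kcal/mol for the barrier in electronic energy above the reactant at its lowest located minimum at ωB97M-V/def2-TZVP//B3LYP-D3(BJ)/def2-SVP in the gas phase came out 22.3 kcal/mol too low.

Does the figure depend on the choice of zero? The minimum at the reactant end of the path is a starting point of its own, and counted from there the path shows a barrier of 60.3 kcal/mol in electronic energy above the minimum at the reactant end of the path at ωB97M-V/def2-TZVP//B3LYP-D3(BJ)/def2-SVP in the gas phase.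

Does the figure depend on the level of theory? The barrier in electronic energy above the reactant at its lowest located minimum in the gas phase, always with the saddle point and the minima on both sides as optimised at B3LYP-D3(BJ)/def2-SVP, comes to 53.2 kcal/mol at B3LYP-D3(BJ)/def2-SVP, 59.5 kcal/mol at PBE0-D3(BJ)/def2-SVP, 57.7 kcal/mol at ωB97X-D/6-311+G(d,p) and 60.3 kcal/mol at ωB97M-V/def2-TZVP. Against the geometry's own level, going from B3LYP-D3(BJ)/def2-SVP to PBE0-D3(BJ)/def2-SVP//B3LYP-D3(BJ)/def2-SVP, in electronic energy in the gas phase, raises the barrier, counted from the reactant at its lowest located minimum, by 6.3 kcal/mol. Beside that, going from B3LYP-D3(BJ)/def2-SVP to ωB97X-D/6-311+G(d,p)//B3LYP-D3(BJ)/def2-SVP, in electronic energy in the gas phase, raises the barrier, counted from the reactant at its lowest located minimum, by 4.5 kcal/mol.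

Where does the step lead, once the saddle point is passed? The path ends with a reaction energy in electronic energy between the minima at the two ends of the path at B3LYP-D3(BJ)/def2-SVP in the gas phase that comes to 38.4 kcal/mol. The same path shows a reaction energy in electronic energy between the minima at the two ends of the path at ωB97M-V/def2-TZVP//B3LYP-D3(BJ)/def2-SVP in the gas phase that comes to 45.6 kcal/mol. The separate molecules give a reaction energy in electronic energy between the separate, relaxed molecules of the two sides at ωB97M-V/def2-TZVP//B3LYP-D3(BJ)/def2-SVP in the gas phase that comes to 51.1 kcal/mol. The blind forecast of 14.0 kcal/mol for the reaction energy in electronic energy between the separate, relaxed molecules of the two sides at ωB97M-V/def2-TZVP//B3LYP-D3(BJ)/def2-SVP in the gas phase came out 37.1 kcal/mol too low.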